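`O=[C:5]=[CH:3]F.Fc1cc(F)cc([CH:2]=[O:9])c1>>O=[C:5]1[C@H:3](F)[C@H:2](c2cc(F)cc(F)c2)[O:9]1`

`O=[C:5]=[CH:3]Cl.Fc1cc(F)cc([CH:2]=[O:9])c1>>O=[C:5]1[C@@H:3](Cl)[C@@H:2](c2cc(F)cc(F)c2)[O:9]1`

The pair shown is made of two reactions of a single class: from left to right as drawn, a [2+2] cycloaddition of a ketene with a carbonyl compound to a beta-lactone each time.

The fluoro member and the chloro member share one partner on the left-hand side: the same aldehyde, whose ring carries two fluorines and whose C2 is double-bonded to O9. Beside it stands a ketene in each case, with C5 as the carbon that also holds the ketene oxygen and C3 as the carbon bearing one hydrogen and a halogen. On the right-hand side of each reaction stands a single molecule, a beta-lactone, built on a four-membered ring of three carbons and one oxygen.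

The product has two bonds that the left-hand side lacks: C3-C2 and C5-O9. These close the ring, whose atoms run C5, C3, C2, O9. The ketene's C3-C5 drops to a single bond, and the aldehyde's C2-O9 drops to a single bond.

The one group changed between the members is the halogen on C3: fluorine in the fluoro member, chlorine in the chloro member. On the left-hand side it stands on C3, one of the atoms whose bonds change, with C5 as its double-bonded neighbour. On the right-hand side it stands on that same atom, now a ring carbon bonded to C5 and to C2.

The reaction energies compared are electronic ones, for the gas phase; both reaction energies are defined alike: the difference between the separate, relaxed molecules of the two sides, with the left-hand side subtracted; reaction energies are ranked with their signs, the more negative being the lower, and not ranked at 1.0 kcal/mol or less apart; the four numbers rest on the structures optimised at B3LYP-D3(BJ)/def2-SVP.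

The fluoro member's reaction energy at B3LYP-D3(BJ)/def2-SVP amounts to -39.9 kcal/mol, the chloro member's to -33.3 kcal/mol; the two differ by 6.6 kcal/mol, with the fluoro member the lower.

For the reaction energy at B3LYP-D3(BJ)/def2-TZVP the calculation returns -33.9 kcal/mol for the fluoro member and -27.5 kcal/mol for the chloro member: a difference of 6.4 kcal/mol, and the fluoro member lies lower.

The chloro member's reaction energy less the fluoro member's equals the energy of an exchange on paper, in which the chloro member's reaction runs forwards and the fluoro member's backwards.

The fluoro member's reaction energy shifts by +6.0 kcal/mol between B3LYP-D3(BJ)/def2-SVP and B3LYP-D3(BJ)/def2-TZVP; the chloro member's shifts by +5.8 kcal/mol; with its sign, the difference is +6.6 kcal/mol before and +6.4 kcal/mol after the change, 0.2 kcal/mol apart.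

For this class the count runs over 461 pairs, which draw on 357 reactions: 0.4 kcal/mol is the median size of a difference's change, 6.2 kcal/mol that of a reaction energy's shift; in eight pairs out of ten the change is 1.1 kcal/mol or less; of 393 pairs with a lower member at B3LYP-D3(BJ)/def2-SVP, that member is still the lower at B3LYP-D3(BJ)/def2-TZVP in 382, the other one in none, and the call is too close in 11; this pair was itself counted.

For one more pair from the class, estimate the difference at B3LYP-D3(BJ)/def2-TZVP by the one at B3LYP-D3(BJ)/def2-SVP; eight times out of ten the two lie within 1.1 kcal/mol; the ranking is kept in 382 of 393 ranked pairs; for a single reaction energy the median shift is 6.2 kcal/mol, two times the difference's 0.4 kcal/mol or more; the 1.1 kcal/mol reflects how the differences scatter, not how accurate either level is.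

For this pair the rule is off by 0.2 kcal/mol, a miss within the 1.1 kcal/mol that covers eight pairs in ten; the fluoro member stays the lower member, at B3LYP-D3(BJ)/def2-SVP and at B3LYP-D3(BJ)/def2-TZVP.

How often such an estimate holds was counted on some computed cases of the class; for further cases it may hold less often.

The reaction energies are better taken from ωB97M-V/def2-TZVP, which on the same geometries gives -41.6 kcal/mol for the fluoro member and -34.8 kcal/mol for the chloro member.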